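`CC(C)[N:3]=[N+:6]=[N-:8].FC(F)(F)OC[C:7]#[CH:1]>>CC(C)[n:3]1[n:6][n:8][c:7](COC(F)(F)F)[cH:1]1`

`CC(C)[N:3]=[N+:6]=[N-:8].FC(F)C[C:7]#[CH:1]>>CC(C)[n:3]1[n:6][n:8][c:7](CC(F)F)[cH:1]1`

The two reactions drawn here belong to one class: read from left to right, each is a 1,3-dipolar cycloaddition of an azide to an alkyne.

Same in both: the azide, isopropyl azide, a chain of three nitrogens, with the isopropyl group on N3, a formal plus charge on N6 and a formal minus charge on N8. The alkyne end is the same too. C1 is the terminal alkyne carbon and carries a hydrogen; C7 is the internal alkyne carbon and carries a methylene group. In both the trifluoromethoxy member and the difluoromethyl member, two bonds form: N3-C1 and N8-C7. No bond breaks as drawn. C1-C7 starts as a triple bond and ends as a ring bond of the product, and N3-N6 and N6-N8 end as ring bonds as well.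

The difference lies on that methylene carbon. In the trifluoromethoxy member it bears the trifluoromethoxy group, joined through oxygen; in the difluoromethyl member it bears the difluoromethyl group, joined through carbon. Either way, the changed group is attached one atom away from C7, a carbon that gains a bond, and is itself attached to no reacting atom. Each product is a triazole, a ring of N3, N6, N8, C7 and C1, with isopropyl on N3, hydrogen on C1 and the side chain on C7.

Gaps of 1.0 kcal/mol or less are left uncalled; both levels use one set of geometries, optimised at B3LYP-D3(BJ)/def2-SVP; a barrier means, for both members, the height above the separated molecules; the kind of energy and the medium stay the same throughout: electronic energy, in the gas phase.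

At B3LYP-D3(BJ)/def2-SVP, the trifluoromethoxy member has a barrier of 11.0 kcal/mol and the difluoromethyl member one of 13.1 kcal/mol: the trifluoromethoxy member has the lower barrier, by 2.1 kcal/mol.

At ωB97M-V/def2-TZVP one finds a barrier of 16.5 kcal/mol for the trifluoromethoxy member and of 19.1 kcal/mol for the difluoromethyl member: the trifluoromethoxy member has the lower barrier, by 2.6 kcal/mol.

The change from B3LYP-D3(BJ)/def2-SVP to ωB97M-V/def2-TZVP moves the trifluoromethoxy member's barrier by +5.5 kcal/mol and the difluoromethyl member's by +6.0 kcal/mol; the gap, the difluoromethyl member's barrier less the trifluoromethoxy member's, goes from +2.1 kcal/mol to +2.6 kcal/mol: a move of 0.5 kcal/mol.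

With 420 pairs of 327 reactions of this class counted, a gap moves by 0.4 kcal/mol in the median where a barrier moves by 6.0 kcal/mol (sizes alone), and by 0.7 kcal/mol or less in eight pairs of ten; counted over the 226 pairs whose gap is called at B3LYP-D3(BJ)/def2-SVP: the same order at ωB97M-V/def2-TZVP in 192, the other order in 1, too close to call in 33; the count takes in this pair too.

For a further pair of this class, the gap at B3LYP-D3(BJ)/def2-SVP stands for the gap at ωB97M-V/def2-TZVP, give or take 0.7 kcal/mol in eight cases of ten; a single barrier is another matter: its median move, 6.0 kcal/mol, is at least twice the gap's, 0.4 kcal/mol; none of these numbers says how accurate either level is.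

For this pair the gap's move is 0.5 kcal/mol: within the 0.7 kcal/mol that covers eight cases of ten; and the order stands: the lower barrier is the trifluoromethoxy member's at B3LYP-D3(BJ)/def2-SVP and at ωB97M-V/def2-TZVP.

How often such an estimate holds was counted on some computed cases of the class; for further cases it may hold less often.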